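Which bonds have to be made and broken in `COC(=O)c1ccc(-[n:4]2[n:7][c:5](C)[o:6][c:8]2=O)cc1>>COC(=O)c1ccc([N-:4][N+:7]#[C:5]C)cc1.O=[C:8]=[O:6]`? As drawn, from left to right, this step is a loss of carbon dioxide from a 1,3,4-oxadiazol-2(3H)-one to a nitrile imine.

Two bonds break, C5-O6 and N4-C8, and every bond of the products joins atoms already bonded in the reactant.

What does the reactant carry at these atoms? Its five-membered ring runs N4, N7, C5, O6, C8 and back to N4. N4 bears a benzene ring, and that benzene ring holds a methyl ester group at the position para to N4. C5 carries a methyl group and is double-bonded to N7. C8 stands between O6 and N4 and carries a carbonyl oxygen outside the ring.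

How do the ring atoms divide? The two breaking bonds cut the ring in two places. N4, N7 and C5 stay in one open chain, with the benzene ring at one end and the methyl group at the other. O6 and C8, with the carbonyl oxygen, make up the second product.

What do the drawn bonds become? C5-N7 rises to a triple bond in the nitrile imine `C[C:5]#[N+:7][N-:4]c1ccc(C(=O)OC)cc1`. In the same structure N7 carries a formal positive charge and N4 a formal negative charge. C8-O6 rises to a double bond in `O=[C:8]=[O:6]`, where C8 is double-bonded to both of its oxygen atoms.

The zero of every barrier is the reactant at its lowest located minimum; every structure stays as optimised in the gas phase; a solvent model changes the energy alone; barriers are told in electronic energy, at B3LYP-D3(BJ)/def2-SVP. This step's barrier stands at 49.3 kcal/mol in a conductor-like polarizable continuum model of acetonitrile and at 49.4 kcal/mol in the SMD (solvation model based on density) continuum model of acetonitrile, a shift of +0.1 kcal/mol with the change of model. With 111 steps of this class counted, the median shift of the barrier is +0.5 kcal/mol; eight of ten lie between +0.2 kcal/mol and +0.8 kcal/mol; this step, itself counted, lies below that span. If a further step of this class is in question, to get the barrier in the SMD model of acetonitrile, add 0.5 kcal/mol to the one in the conductor-like model of acetonitrile; the margin that goes with the estimate is 0.3 kcal/mol, the span's greatest distance from the median; the margin takes up the spread of the shift: how near a continuum model comes to a real solvent is another matter; the margin of this class is larger than half of its median shift (0.3 kcal/mol against 0.5 kcal/mol): in eight of ten counted steps the barrier shifts the same way, by +0.2 kcal/mol at one end and +0.8 kcal/mol at the other. With this step's own numbers the rule reads 49.3 kcal/mol plus 0.5 kcal/mol, or 49.8 kcal/mol, and the calculation in the SMD model of acetonitrile has 49.4 kcal/mol; the two lie 0.4 kcal/mol apart, outside the margin; without the 0.5 kcal/mol of the rule the gap is 0.1 kcal/mol, the smaller of the two: here the 0.5 kcal/mol takes the estimate further off.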